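The forecaster reasoned from `O=C(NC1C[C@H]([CH:7]=[CH2:2])ON=1)/C(C#N)=N/OC.C1CCCCC1[C:6]#[N+:8][O-:4]>>O=C(/C(C#N)=N/OC)NC1=NO[C@H](C1)[C@H:7]1[O:4][N:8]=[C:6](C2CCCCC2)[CH2:2]1` that both new bonds should form in a single step but at unequal rates. As drawn, the step is a cycloaddition of a nitrile oxide to a terminal alkene.

What can be read from the drawing? In the reactants, C2 and C7 are the two carbons of the vinyl group. C2 is its terminal methylene carbon, and C7 is bonded to the ring. C6, N8 and O4 are the carbon, nitrogen and oxygen of the nitrile oxide, and C6 carries the cyclohexyl group. In the product, C2-C6 and C7-O4 are new bonds, and a new five-membered ring is joined directly to the old one.

The forecaster had the drawings, the changing bonds, the method and the questions, but no number. What should fix the two lengths? The forecaster reasoned that C2-C6 should run ahead of C7-O4. It reasoned that the dipole carbon should have the larger frontier orbital lobe and should meet the open methylene end of the alkene. The ring on C7 was thought to keep the oxygen end of the dipole further off. The forecaster expected an early transition state with C7-O4 the longer of the two forming bonds.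

And what should fix the height? The forecaster reasoned from the parent addition of a simple nitrile oxide to a terminal alkene. It argued that the amide and cyano groups of the substrate could gain dispersion and weak electrostatic contact with the incoming dipole. It reasoned that no entropy penalty should apply to an electronic energy counted from separated molecules. It concluded that these contacts should bring the barrier somewhat below the parent value.

Each of these claims needs a number. The energies and geometries stem from a neural network potential named OrbMol v2. The potential imitates ωB97M-V/def2-TZVPD. Geometries and energies both include a correction from a small network taught on related steps at the potential's target DFT level. Gas-phase electronic energy is meant, measured from the separated molecules.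

What is the barrier? The computation returns a 9.8 kcal/mol barrier. The blind forecast of 11.0 kcal/mol for the barrier was 1.2 kcal/mol too high. The path was traced from a single initial conformer.

And what separates the two sides of the equation? The step carries a -55.7 kcal/mol reaction energy, between the separated, relaxed molecules of both sides.

The bonds need a scale of their own. GFN2-xTB provided charges and Wiberg bond orders. How far have the new bonds formed at the saddle point? The computed structure has C2-C6 with a bond order of 0.28 in the transition structure and C7-O4 with a bond order of 0.20. What of the bonds that the reactants bring in? The same structure holds C2-C7 with a bond order of 1.68 at the saddle, C6-N8 with a bond order of 2.11 and N8-O4 with a bond order of 1.35.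

That leaves the distances, and a distance means little without a reference. What does a finished bond measure? For scale, the calculation returns C2-C6 at 1.51 Å at the product end of the path and a C7-O4 distance of 1.44 Å at the end of the path. What belongs to the saddle point itself? The computed structure has C2-C6 at 2.13 Å in the transition structure. The forecast of 2.25 Å for C2-C6 was 0.12 Å too long. The other new bond comes with C7-O4 measuring 2.26 Å at the transition state. The forecast of 2.40 Å for C7-O4 ended up 0.14 Å too long.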